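How high is the barrier for this step, and how long are the two new bonds at the transition state?

Let us begin with the drawn structures: `C1(CCCCC1)c1nc2c([nH]1)cc(Sc1ccccc1)c(NC(=O)CC[CH:8]=[CH2:2])c2.C1CC(CCC1)[C:4]#[N+:1][O-:9]>>c1(Sc2cc3[nH]c(nc3cc2NC(CC[C@H:8]2[O:9][N:1]=[C:4](C3CCCCC3)[CH2:2]2)=O)C2CCCCC2)ccccc1`. The substrate carries a terminal alkene, with C8 bonded to the terminal carbon C2, on a chain that runs to an amide. The amide nitrogen sits on a fused ring system that bears a cyclohexyl group and a phenylthio group. In the cyclohexyl nitrile oxide, C4 carries a cyclohexyl ring and is triply bonded to N1, and N1 carries O9. On the right, C2-C4 and C8-O9 are new bonds, C2-C8 becomes a single bond, and C4-N1 becomes a double bond. The product holds a five-membered ring.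

The drawing shows a cycloaddition of a nitrile oxide to a terminal alkene.

Now take somebody who has only the drawings. The forecaster had the structures, the bonds that change, the method and the questions, but no number. It expected both new bonds to form in a single transition state, and it expected them to form unevenly. The forecaster reasoned that C2 would be open to attack and that overlap would be largest at the carbon end of the dipole. The chain on C8 should hold C8-O9 back a little, so C8-O9 should be the longer of the two distances at the transition state. The amide, benzimidazole and phenylthio groups should have little direct electronic effect, since they would be remote from the reacting atoms. The forecaster judged them important for the barrier all the same. It reasoned that they would hold the two partners together, and that part of this contact would be given up at the saddle point. The cyclohexyl group on C4 should raise the barrier only slightly. The forecaster concluded that the lost contact would add to the barrier.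

Now for the numbers. Behind the energies and structures stands the neural network potential OrbMol v2. The potential was built to copy ωB97M-V/def2-TZVPD. Geometries and energies both carry a correction from a small network trained on related steps at the potential's target DFT level. Counting starts at the complex of both partners, with gas-phase electronic energy.

How high, then? The computation returns a 17.0 kcal/mol barrier. The blind guess of 16.0 kcal/mol for the barrier proved 1.0 kcal/mol too low. For the step as a whole it has a -46.1 kcal/mol reaction energy between the two end minima. A single conformer and arrangement of the partners was followed, and a lower one is not ruled out.

Next comes the geometry of the saddle point. GFN2-xTB provided charges and Wiberg bond orders. Among the bonds of the reactants, the saddle point has C2-C8 with a bond order of 1.69 in the transition state, C4-N1 with a bond order of 2.11 and N1-O9 with a bond order of 1.35. As for charge, the substrate has given up electron density at the transition state, and the cyclohexyl nitrile oxide has taken up electron density at the saddle point.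

Now the new carbon-carbon bond. The saddle point shows C2-C4 with a bond order of 0.27 in the transition state and a C2-C4 distance of 2.17 Å at the saddle. The guess of 2.22 Å for C2-C4 lay 0.05 Å too long. The product has C2-C4 at 1.50 Å at the path's end.

The new carbon-oxygen bond remains. The product holds a C8-O9 distance of 1.45 Å at the product end. The saddle point shows C8-O9 with a bond order of 0.19 in the transition structure and a C8-O9 distance of 2.29 Å at the saddle point. The guess of 2.42 Å for C8-O9 came out 0.13 Å too long.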